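Drawn as `C[C:5]1=[CH:6][CH:4]=[C:1](C#N)[CH2:8][S:2](=O)(=O)[CH2:10]1>>C[C:5](/[CH:6]=[CH:4]\[C:1](C#N)=[CH2:8])=[CH2:10].O=[S:2]=O`, the reaction turns on S2, the sulfur of a sulfonyl group, which is bonded to the methylene carbons C8 and C10. Next to C8 stands C1, which bears the cyano group; next to C10 stands C5, which bears the methyl group. As drawn, from left to right, this step is a cheletropic loss of sulfur dioxide from a 2,7-dihydrothiepine 1,1-dioxide to a hexa-1,3,5-triene whose middle double bond is cis along the chain. The reactant, `C[C:5]1=[CH:6][CH:4]=[C:1](C#N)[CH2:8][S:2](=O)(=O)[CH2:10]1`, is a seven-membered ring of six carbon atoms and one sulfur atom, with two double bonds in the ring. On the product side stand two separate molecules: the open-chain triene `[CH2:10]=[C:5](C)/[CH:6]=[CH:4]\[C:1](=[CH2:8])C#N` and sulfur dioxide, `O=[S:2]=O`. Two bonds break, C8-S2 and C10-S2, and S2 ends in the small molecule with its two oxygen atoms. C8-C1 rises to a double bond, C4-C6 rises to a double bond, and C5-C10 rises to a double bond. C1-C4 drops to a single bond, and C6-C5 drops to a single bond. On the product side, C8 and C10 are the two methylene ends of a six-carbon chain, and the cyano and methyl groups stand on C1 and C5, the carbons of the chain's two terminal double bonds that carry no hydrogen atom. Energies, geometries and harmonic frequencies alike come from B3LYP-D3(BJ)/def2-SVP, gas phase; the two reaction energies told here are taken between the separate, relaxed molecules of the two sides, as the product side's energy less the reactant side's; the class is one in which one molecule becomes two; free energies are for ideal gases at 298.15 K, each species at 1 atm. For this step the calculation gives a reaction energy of 19.8 kcal/mol in electronic energy and of 1.9 kcal/mol in free energy: its correction is -17.9 kcal/mol. One molecule ends as two, so vibration has turned into free motion: the entropy term alone comes to -15.2 kcal/mol; beside the entropy term stands -2.7 kcal/mol of zero-point energy and thermal enthalpy. Class aside, over 8,144 computed steps in which one molecule becomes two, none larger than 24 non-hydrogen atoms, the median correction is -15.1 kcal/mol, four in five from -17.1 kcal/mol to -13.3 kcal/mol; for a similar step of a class not counted here: take 15.1 kcal/mol off its electronic reaction energy; margin 2.0 kcal/mol. The margin is too narrow for some kinds of splitting, though, which take off about 18 kcal/mol. Narrowed to this class (137 counted steps) the median correction is -18.0 kcal/mol and four in five fall between -18.7 kcal/mol and -17.6 kcal/mol; the step told here stands inside that range. The reaction energy in free energy of a further step of this class is estimated by its electronic reaction energy less 18.0 kcal/mol, the margin being 0.7 kcal/mol, as far as that range reaches from the median; such a margin covers the correction alone and says nothing of how accurate either reaction energy is. The coarser rule, worked on this step, gives 4.7 kcal/mol where the calculation has 1.9 kcal/mol: 2.8 kcal/mol apart, outside the coarser rule's margin of 2.0 kcal/mol. The class's rule yields 19.8 kcal/mol less 18.0 kcal/mol, that is 1.8 kcal/mol, and leaves 0.1 kcal/mol to the computed 1.9 kcal/mol: inside the class's margin of 0.7 kcal/mol; on this step the class's rule is the closer of the two.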